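Which groups sit at the reacting atoms? The reaction as drawn is `O=[C:5]([CH:6]=[N+:3]=[N-:1])[CH2:7]Cc1cccc(C(F)(F)F)c1>>[N:1]#[N:3].O=[C:5]=[CH:6][CH2:7]Cc1cccc(C(F)(F)F)c1`. As drawn, from left to right, this step is a Wolff rearrangement.

What surrounds C6 in the reactant? C6 bears one hydrogen and the diazo group. N3 is the inner nitrogen of that group, joined to C6 and carrying a formal plus charge. N1 is the terminal nitrogen and carries a formal minus charge.

What stands next to C6? C5 is a ketone carbon, with its oxygen double-bonded. C5 has C6 on one side and C7 on the other.

What is C7? C7 is a methylene carbon. Its other neighbour is a second methylene carbon, and that one carries a benzene ring with a trifluoromethyl group in the meta position.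

What is on the right of the arrow? There are two molecules. One is dinitrogen, made of N1 and N3. The other is a ketene with no formal charges.

Which bonds change? C6-N3 breaks, and N3 leaves with N1. N3-N1 is drawn double in the reactant and triple in the product. C7-C5 breaks and C7-C6 forms, so C7 passes from C5 to C6. C5-C6 rises to a double bond.

What stands at C5 and C6 in the ketene? C5 has two double bonds, one to oxygen and one to C6, and no other neighbour. C6 bears its hydrogen and C7.

Each barrier stands above the reactant at its lowest located minimum; barriers are told in electronic energy, at B3LYP-D3(BJ)/def2-SVP; a solvent model enters by single points alone, on the geometries optimised in the gas phase. This step's barrier stands at 45.5 kcal/mol in a conductor-like polarizable continuum model of acetonitrile and at 46.1 kcal/mol in the SMD (solvation model based on density) continuum model of acetonitrile: a change of +0.6 kcal/mol. Looking at all 110 counted steps of this class, the same change of model shifts the barrier by +0.6 kcal/mol in the median, and by +0.3 kcal/mol to +0.8 kcal/mol in eight of ten; this step, itself counted, lies within that span. As for a further step of this class, its barrier in the conductor-like model of acetonitrile plus 0.6 kcal/mol stands for the one in the SMD model of acetonitrile, in most cases within 0.3 kcal/mol, the span's greatest distance from the median; no error of a continuum model is in that margin, only the spread of the shift. For the step at hand, 45.5 kcal/mol plus 0.6 kcal/mol gives 46.1 kcal/mol, the very value computed in the SMD model of acetonitrile, to the tenth; with nothing added the gap would be 0.6 kcal/mol.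

How often such an estimate holds was counted on some computed cases of the class; for further cases it may hold less often.

On the same geometries the more reliable ωB97M-V/def2-TZVP puts this step's gas-phase barrier 10.2 kcal/mol lower than B3LYP-D3(BJ)/def2-SVP does.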